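`CCc1cccc[c:3]1-[c:9]1[n:8][o:2][c:4](=O)[o:1]1>>CCc1cccc[c:3]1[N:8]=[C:9]=[O:1].O=[C:4]=[O:2]`

`O=[c:4]1[o:2][n:8][c:9](-[c:3]2ccccc2Br)[o:1]1>>O=[C:4]=[O:2].Brc1cccc[c:3]1[N:8]=[C:9]=[O:1]`

The two reactions shown share their class: either one, taken from left to right as drawn, is a loss of carbon dioxide from a dioxazolone to an isocyanate (the Lossen type).

Both reactions have one molecule on the left-hand side, a benzene ring joined to a five-membered dioxazolone ring, and two molecules on the right-hand side, an aryl isocyanate and carbon dioxide. In the dioxazolone, C9 stands between N8 and O1 and holds the benzene ring through C3, while C4 stands between O1 and O2 and carries the exocyclic oxygen. The right-hand side has one new bond, C3-N8, which joins the benzene ring directly to nitrogen. Three bonds of the left-hand side are gone: C3-C9, N8-O2 and C4-O1. C9-O1 rises to a double bond in the isocyanate, and O2-C4 rises to a double bond in carbon dioxide. The one group that is changed is the substituent on the benzene ring: an ethyl group in the ethyl member, a bromine atom in the bromo member. On both sides of each reaction, this group stands on the ring carbon next to C3. It is thus next to an atom whose bonds change, and two bonds from C9 on the left-hand side and from N8 on the right-hand side.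

Lower means more negative or less positive, and a lower member is named only where the two differ by more than 1.0 kcal/mol; both reaction energies are defined alike: the difference between the separate, relaxed molecules of the two sides, with the left-hand side subtracted; in the solvent model no structure is relaxed again: reactants and products stand as optimised in the gas phase; neither the kind of energy nor the level changes: each number is an electronic reaction energy at B3LYP-D3(BJ)/def2-SVP. In the gas phase, -42.1 kcal/mol is computed as the reaction energy of the ethyl member, -46.3 kcal/mol as that of the bromo member; the bromo member's reaction energy is the lower of the two, by 4.2 kcal/mol. In a conductor-like polarizable continuum model of acetonitrile the reaction energy of the ethyl member is -41.4 kcal/mol and that of the bromo member -44.5 kcal/mol; the difference comes to 3.1 kcal/mol, and the lower value belongs to the bromo member. The difference, the bromo member's reaction energy less the ethyl member's, is what a formal exchange would cost or give: the bromo member's reaction forwards together with the ethyl member's backwards. From the gas phase to the conductor-like model of acetonitrile, +0.7 kcal/mol is the shift of the ethyl member's reaction energy and +1.8 kcal/mol that of the bromo member's; the difference between the two changes by 1.1 kcal/mol, from -4.2 kcal/mol to -3.1 kcal/mol. For this class the count runs over 269 pairs, which draw on 190 reactions: this change of medium shifts a reaction energy by 1.1 kcal/mol and the difference within a pair by 0.2 kcal/mol, median sizes; in eight pairs out of ten the difference changes by at most 0.5 kcal/mol; of 104 pairs with a lower member in the gas phase, that member is still the lower in the conductor-like model of acetonitrile in 96, the other one in none, and the call is too close in 8; that count includes this pair. For a pair of the class that was not counted, take the difference as it stands in the gas phase and use that value in the conductor-like model of acetonitrile: eight pairs out of ten stay within 0.5 kcal/mol; the lower member stays the lower in 96 of 104 pairs that can be ranked; for a single reaction energy the median shift is 1.1 kcal/mol, two times the difference's 0.2 kcal/mol or more; what is measured is the change of medium, not the error of the continuum model. This pair's own difference changes by 1.1 kcal/mol between the two settings, outside the rule's 0.5 kcal/mol; and the bromo member keeps the lower reaction energy from the gas phase to the conductor-like model of acetonitrile.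

How often such an estimate holds was counted on some computed cases of the class; for further cases it may hold less often.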